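Start with the drawing and with what hangs on the atoms that react: `C[C:2](C)=[S+:9][O-:1].COC[C:3]#[C:6]C>>COC[C:3]1=[C:6](C)[C:2](C)(C)[S:9][O:1]1`. C2 carries two methyl groups and a double bond to S9, and S9 carries O1, which is drawn with the negative charge while S9 has the positive one. Across the triple bond, C6 carries a methyl group and C3 a methoxymethyl group. Partner A is `C[C:2](C)=[S+:9][O-:1]`, which bears O1, C2 and S9, and partner B is `C[C:6]#[C:3]COC`, which bears C3 and C6. As drawn, from left to right, this step is a 1,3-dipolar cycloaddition of a sulfine (a thiocarbonyl oxide) to an alkyne.

Two bonds form, C2-C6 and O1-C3, and the product is a ring of five atoms. C2-S9 drops to a single bond, and C6-C3 ends up as a double bond. That leaves the questions I want answered before I think about running this: how far have the two new bonds got at the saddle point, is one of them ahead of the other, and which partner supplies the electrons?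

By bond order is meant the Wiberg bond order in the IAO basis, by charge the IAO charge, at B3LYP-D3(BJ)/def2-SVP. The optimised saddle point has C2-C6 at 2.26 Å and O1-C3 at 2.14 Å at the transition state. In the finished ring the calculation has C2-C6 at 1.53 Å at the product end of the path and O1-C3 at 1.37 Å. The bond order of C2-C6 at the transition state, 0.33, and that of O1-C3, 0.29, are about the same. The calculation also reports a synchronicity of 0.90 at the transition state. Among the bonds already present, the saddle point shows a bond order of 1.29 for C2-S9 at the transition state and a bond order of 2.40 for C6-C3. The two forming bonds have made 31% of their change in bond order on average, and the saddle point is early. The path has a single stage.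

Now the electrons. The gap from the HOMO of partner A to the LUMO of partner B at B3LYP-D3(BJ)/def2-SVP, 7.2 eV, is larger than the gap from the HOMO of partner B to the LUMO of partner A at B3LYP-D3(BJ)/def2-SVP, 5.2 eV. At the saddle point, partner B has given up 0.04 e of charge at the transition state.

What does the step cost? For the energies, here the level is ωB97M-V/def2-TZVP//B3LYP-D3(BJ)/def2-SVP in the gas phase, energies are told in electronic energy and a barrier is measured from the separated molecules, save where something else is named. The climb in the calculation is a barrier that comes to 24.1 kcal/mol in electronic energy above the separated molecules at ωB97M-V/def2-TZVP//B3LYP-D3(BJ)/def2-SVP in the gas phase. And with a solvent model in place? At B3LYP-D3(BJ)/def2-SVP, in electronic energy, the SMD (solvation model based on density) continuum model of toluene in place of the gas phase raises the barrier, counted from the separated molecules, by 2.6 kcal/mol, and at B3LYP-D3(BJ)/def2-SVP, in electronic energy, the SMD (solvation model based on density) continuum model of acetonitrile in place of the gas phase raises the barrier, counted from the separated molecules, by 3.6 kcal/mol. As for where the step ends, the calculation has a reaction energy of -46.6 kcal/mol in electronic energy between the separate, relaxed molecules of the two sides at ωB97M-V/def2-TZVP//B3LYP-D3(BJ)/def2-SVP in the gas phase.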